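`O=c1o[cH:6][cH:7][c:2](-c2ccccc2)[cH:1]1.Cl[C:3]#[CH:4]`

A phenyl group sits on C2 of the pyrone `O=c1o[cH:6][cH:7][c:2](-c2ccccc2)[cH:1]1`, C1 stands between C2 and the carbonyl carbon, and C6 is bonded to the ring oxygen, while the alkyne `Cl[C:3]#[CH:4]` carries a chlorine atom on C3 and a hydrogen atom on C4. The product side is `O=C1O[C@H:6]2[CH:7]=[C:2](c3ccccc3)[C@@H:1]1[C:3](Cl)=[CH:4]2`. As drawn, from left to right, this step is a Diels-Alder reaction of a 2-pyrone with an alkyne. The pyrone ring has six members, and its carbonyl oxygen lies outside the ring on a carbon bonded to the ring oxygen. C1, C6 and C7 each bear one hydrogen atom in the pyrone. On the product side, C1-C3 forms and C6-C4 forms. The chlorine-bearing alkyne carbon is now bonded to C1, the carbon next to the carbonyl carbon, and the hydrogen-bearing alkyne carbon is bonded to C6, the carbon next to the ring oxygen. Written with alternating bonds, the pyrone has double bonds at C1-C2 and C7-C6, and each drops to a single bond in the product. C2-C7 rises to a double bond, with the phenyl group on C2. C3-C4, a triple bond in the alkyne, drops to a double bond, with the chlorine atom on C3. The product contains every atom of both reactants. C1 and C6 each keep one hydrogen atom, have four single bonds and are drawn as stereocentres. Three bridges of two atoms each link them: the ring oxygen with the carbonyl carbon, C7 with C2, and C4 with C3. One set of geometries, optimised at B3LYP-D3(BJ)/def2-SVP, serves both levels; by reaction energy is meant the difference between the separate, relaxed molecules of the two sides; all energies are electronic energies in the gas phase. At B3LYP/def2-SVP this step's reaction energy is -36.5 kcal/mol; at B3LYP-D3(BJ)/def2-SVP it is -44.5 kcal/mol; that is a shift of -8.0 kcal/mol. Within the class, over 389 counted steps, the same change of level shifts the reaction energy by -9.0 kcal/mol in the median, by -10.6 kcal/mol to -7.8 kcal/mol in eight of ten; this step is among those counted and lies inside that span. As to a further step of the class, take 9.0 kcal/mol off its reaction energy at B3LYP/def2-SVP to estimate the one at B3LYP-D3(BJ)/def2-SVP, usually to within 1.6 kcal/mol, as far as that span reaches from the median; that margin is on the change of level alone. Applied to this step, the rule turns -36.5 kcal/mol into -45.5 kcal/mol (less 9.0 kcal/mol); at B3LYP-D3(BJ)/def2-SVP the calculation gives -44.5 kcal/mol, 1.0 kcal/mol away, inside the margin.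

How often such an estimate holds was counted on some computed cases of the class; for further cases it may hold less often.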